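I look at the step as drawn, `C/[C:9](CC#N)=[S+:3]\[O-:8].CC(=O)[C:2]#[CH:5]>>CC(=O)[C:2]1=[CH:5][O:8][S:3][C@@:9]1(C)CC#N`, and I start with the groups on the reacting atoms. C9 carries a methyl group and a cyanomethyl group. S3 is bonded to C9 and bears the formal plus charge. O8 sits on S3 and bears the formal minus charge. C2 carries the acetyl group and is triple-bonded to C5. C5 carries one hydrogen.

The step drawn here, read from left to right, is a 1,3-dipolar cycloaddition of a sulfine (a thiocarbonyl oxide) to an alkyne.

Two bonds must form: C9-C2 and O8-C5. They close a ring of five atoms. C9-S3 drops to a single bond, and C2-C5 drops to a double bond.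

How high is the climb? The forecaster reasoned that C9 should attack C2 as the nucleophilic end of the dipole, but that premise is probably mistaken, since in a sulfine that end is normally the oxygen. The acetyl group would lower the empty orbital of the alkyne and make the step accessible. The forecaster thought that a quaternary C9 should raise the barrier.

And the overall energy? The forecaster expected two pi bonds to give way to two new sigma bonds. It reasoned that conjugation of the ring double bond with the ketone should help. The dipole's lost charge separation should help too. A weak sulfur-oxygen bond in the ring should count against that. The forecaster concluded that the step should be strongly downhill.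

I want a number now. Barriers are counted from the separated molecules; unless something else is named they are given in electronic energy, in the gas phase, at ωB97M-V/def2-TZVP//B3LYP-D3(BJ)/def2-SVP.

I begin with the bare electronic energy. The calculation arrives at a barrier in electronic energy above the separated molecules at ωB97M-V/def2-TZVP//B3LYP-D3(BJ)/def2-SVP in the gas phase that comes to 17.8 kcal/mol.

The blind forecast of 17.0 kcal/mol for the barrier in electronic energy above the separated molecules at ωB97M-V/def2-TZVP//B3LYP-D3(BJ)/def2-SVP in the gas phase came out 0.8 kcal/mol too low, which counts as a hit.

I go on to the next kind of energy. With the zero point included, I find a barrier in electronic energy with zero-point energy above the separated molecules at ωB97M-V/def2-TZVP//B3LYP-D3(BJ)/def2-SVP in the gas phase that comes to 19.0 kcal/mol.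

The enthalpy of activation is the heat content of the saddle point minus that of the separated molecules, with the vibrational energy and the pressure-volume term included. Here I have a barrier in enthalpy above the separated molecules at ωB97M-V/def2-TZVP//B3LYP-D3(BJ)/def2-SVP in the gas phase that comes to 18.3 kcal/mol.

Now free energy. The harmonic treatment yields a barrier in free energy (harmonic, 1 atm) above the separated molecules at ωB97M-V/def2-TZVP//B3LYP-D3(BJ)/def2-SVP in the gas phase that comes to 32.5 kcal/mol. The low modes after Grimme bring a barrier in free energy (low modes after Grimme, 1 atm) above the separated molecules at ωB97M-V/def2-TZVP//B3LYP-D3(BJ)/def2-SVP in the gas phase that comes to 33.0 kcal/mol. I switch the standard state and reach a barrier in free energy (harmonic, 1 M) above the separated molecules at ωB97M-V/def2-TZVP//B3LYP-D3(BJ)/def2-SVP in the gas phase that comes to 30.6 kcal/mol. The same switch with the Grimme treatment leaves a barrier in free energy (low modes after Grimme, 1 M) above the separated molecules at ωB97M-V/def2-TZVP//B3LYP-D3(BJ)/def2-SVP in the gas phase that comes to 31.1 kcal/mol.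

I keep the geometries and change the method. With the saddle point and the minima on both sides kept as optimised at B3LYP-D3(BJ)/def2-SVP, the barrier in electronic energy above the separated molecules in the gas phase comes to 5.5 kcal/mol at B3LYP-D3(BJ)/def2-SVP, 15.6 kcal/mol at B3LYP/6-31G(d), 11.2 kcal/mol at ωB97X-D/def2-SVP, 20.7 kcal/mol at ωB97X-D/def2-TZVP and 17.8 kcal/mol at ωB97M-V/def2-TZVP.

I take the shifts one at a time. In electronic energy in the gas phase, the change from B3LYP-D3(BJ)/def2-SVP to B3LYP/6-31G(d)//B3LYP-D3(BJ)/def2-SVP raises the barrier, counted from the separated molecules, by 10.1 kcal/mol. Next, in electronic energy in the gas phase, the change from B3LYP-D3(BJ)/def2-SVP to ωB97X-D/def2-SVP//B3LYP-D3(BJ)/def2-SVP raises the barrier, counted from the separated molecules, by 5.7 kcal/mol. Then, in electronic energy in the gas phase, the change from B3LYP-D3(BJ)/def2-SVP to ωB97X-D/def2-TZVP//B3LYP-D3(BJ)/def2-SVP raises the barrier, counted from the separated molecules, by 15.2 kcal/mol.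

Where does the step lead? The step ends at a reaction energy of -58.6 kcal/mol in electronic energy between the separate, relaxed molecules of the two sides at ωB97M-V/def2-TZVP//B3LYP-D3(BJ)/def2-SVP in the gas phase.

The blind forecast of -38.0 kcal/mol for the reaction energy in electronic energy between the separate, relaxed molecules of the two sides at ωB97M-V/def2-TZVP//B3LYP-D3(BJ)/def2-SVP in the gas phase came out 20.6 kcal/mol too high.

The path shows a reaction energy of -51.3 kcal/mol in electronic energy between the minima at the two ends of the path at ωB97M-V/def2-TZVP//B3LYP-D3(BJ)/def2-SVP in the gas phase.

I also find a reaction energy of -60.3 kcal/mol in electronic energy between the minima at the two ends of the path at B3LYP-D3(BJ)/def2-SVP in the gas phase.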